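`C[C:2](C)=[N+:8]=[N-:6].C[C:3]#[C:9]c1ccco1`

Two methyl groups sit on C2 of `C[C:2](C)=[N+:8]=[N-:6]`, and C2 is bonded to N8, which carries the terminal N6. The positive formal charge stands on N8 and the negative one on N6. In `C[C:3]#[C:9]c1ccco1` the triple bond joins C3, which bears a methyl group, to C9, which bears a furan ring. The step as drawn is `C[C:2](C)=[N+:8]=[N-:6].C[C:3]#[C:9]c1ccco1>>C[C:2]1(C)[N:8]=[N:6][C:9](c2ccco2)=[C:3]1C`.

As drawn, from left to right, this step is a 1,3-dipolar cycloaddition of a diazo compound to an alkyne.

Which bonds must change? C2-C3 and N6-C9 form, so the drawn product holds a five-membered ring of C2, N8, N6, C9 and C3. C2-N8 drops to a single bond, and C3-C9 drops to a double bond. The furan ring stays on C9, the methyl group stays on C3, and both methyl groups stay on C2.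

Where do the structures come from? The saddle point and the minima on both sides were optimised at B3LYP-D3(BJ)/def2-SVP, and at the saddle point the reacting atoms form a ring of five atoms. Every other level here is a single point on those structures. Two questions are open: how high is the barrier at the level of the geometry, and how far does the number differ from level to level?

Unless something else is named, barriers are counted from the separated molecules and given in electronic energy, in the gas phase, at B3LYP-D3(BJ)/def2-SVP. The calculation gives an 11.8 kcal/mol barrier in electronic energy above the separated molecules at B3LYP-D3(BJ)/def2-SVP in the gas phase. Next to it stands a reaction energy of -57.5 kcal/mol in electronic energy between the separate, relaxed molecules of the two sides at B3LYP-D3(BJ)/def2-SVP in the gas phase.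

What does a change of basis set alone do, with the functional kept? Two single points settle this. The first brings a 10.6 kcal/mol barrier in electronic energy above the separated molecules at B3LYP-D3(BJ)/6-31G(d)//B3LYP-D3(BJ)/def2-SVP in the gas phase. Beside that barrier stands a reaction energy of -60.5 kcal/mol in electronic energy between the separate, relaxed molecules of the two sides at B3LYP-D3(BJ)/6-31G(d)//B3LYP-D3(BJ)/def2-SVP in the gas phase. Set against B3LYP-D3(BJ)/def2-SVP, B3LYP-D3(BJ)/6-31G(d)//B3LYP-D3(BJ)/def2-SVP lowers the barrier, counted from the separated molecules, by 1.2 kcal/mol; both barriers are in electronic energy in the gas phase. The second brings a 14.0 kcal/mol barrier in electronic energy above the separated molecules at B3LYP-D3(BJ)/def2-TZVP//B3LYP-D3(BJ)/def2-SVP in the gas phase. Its partner is a reaction energy of -52.3 kcal/mol in electronic energy between the separate, relaxed molecules of the two sides at B3LYP-D3(BJ)/def2-TZVP//B3LYP-D3(BJ)/def2-SVP in the gas phase. Set against B3LYP-D3(BJ)/def2-SVP, B3LYP-D3(BJ)/def2-TZVP//B3LYP-D3(BJ)/def2-SVP raises the barrier, counted from the separated molecules, by 2.2 kcal/mol; both barriers are in electronic energy in the gas phase.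

What comes of another functional on the same structures? Two further single points take up that question. One yields a 14.0 kcal/mol barrier in electronic energy above the separated molecules at M06-2X/6-311+G(d,p)//B3LYP-D3(BJ)/def2-SVP in the gas phase, and its partner is a reaction energy of -59.4 kcal/mol in electronic energy between the separate, relaxed molecules of the two sides at M06-2X/6-311+G(d,p)//B3LYP-D3(BJ)/def2-SVP in the gas phase. Set against B3LYP-D3(BJ)/def2-SVP, M06-2X/6-311+G(d,p)//B3LYP-D3(BJ)/def2-SVP raises the barrier, counted from the separated molecules, by 2.2 kcal/mol; both barriers are in electronic energy in the gas phase. The other yields a 16.3 kcal/mol barrier in electronic energy above the separated molecules at M06-2X/def2-TZVP//B3LYP-D3(BJ)/def2-SVP in the gas phase. With it comes a reaction energy of -55.9 kcal/mol in electronic energy between the separate, relaxed molecules of the two sides at M06-2X/def2-TZVP//B3LYP-D3(BJ)/def2-SVP in the gas phase. Set against B3LYP-D3(BJ)/def2-SVP, M06-2X/def2-TZVP//B3LYP-D3(BJ)/def2-SVP raises the barrier, counted from the separated molecules, by 4.5 kcal/mol; both barriers are in electronic energy in the gas phase.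

What does the last functional give? This single point brings a 13.1 kcal/mol barrier in electronic energy above the separated molecules at PBE0-D3(BJ)/def2-TZVP//B3LYP-D3(BJ)/def2-SVP in the gas phase. Beside it stands a reaction energy of -62.1 kcal/mol in electronic energy between the separate, relaxed molecules of the two sides at PBE0-D3(BJ)/def2-TZVP//B3LYP-D3(BJ)/def2-SVP in the gas phase. Set against B3LYP-D3(BJ)/def2-SVP, PBE0-D3(BJ)/def2-TZVP//B3LYP-D3(BJ)/def2-SVP raises the barrier, counted from the separated molecules, by 1.3 kcal/mol; both barriers are in electronic energy in the gas phase.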